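`s1[c:1]([n:7]nc1-c1ccc(cc1)OC)[NH:4][C:5]([CH2:6][C@@H]1C(NC(S1)=O)=O)=[O:2]`

I begin with the rings. A benzene ring with a methoxy group joins directly to a thiadiazole ring. At C1, that thiadiazole ring carries N4, the nitrogen of an amide. From the carbonyl carbon C5, the methylene C6 leads to a thiazolidinedione ring. Here is the drawing: `s1[c:1]([n:7]nc1-c1ccc(cc1)OC)[NH:4][C:5]([CH2:6][C@@H]1C(NC(S1)=O)=O)=[O:2]` I read the moving part as C5-N4. O2 sits on C5, and H4 and C1 sit on N4. No bond forms or breaks: this is a turn around the bond from carbon to nitrogen in an N-aryl amide. The side of O2 is held by C1 in the starting form and by H4 in the final form. OrbMol v2 (a neural network potential) gave both geometries and energies.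

The forecaster saw that the axis was the amide bond itself, and that turning it broke the overlap between the nitrogen lone pair and the carbonyl. The starting form was read as the ordinary trans secondary amide, with O2 able to sit against the ring sulfur in a favourable contact that held ring and amide coplanar, and with H4 perhaps reaching a carbonyl of the side-chain ring. The final form lost that contact, pushed the thiadiazole toward C6 and brought the ring's lone pairs nearer the side chain, and the forecaster placed it clearly higher for those reasons. The barrier was judged lower than in a simple alkyl amide, as the electron-poor thiadiazole already drew on the nitrogen lone pair and could still accept it at the saddle point. The stabilised start was thought to add a little back. At the transition state, C5-N4 was pictured losing its partial double-bond character and stretching.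

I turn to the calculation. I follow the torsions first. In the starting form the torsion angle O2-C5-N4-H4 is about 180°, at the top of the barrier 66°, in the final form about 5°. The torsion angle O2-C5-N4-C1 is about 0° in the starting form, -62° at the top of the barrier and about 180° in the final form. At the top of the barrier both groups on N4 lean toward O2, one on each face of the carbonyl plane. I check the axis next. C5-N4 is 1.36 Å in the starting form, 1.45 Å at the top of the barrier and 1.37 Å in the final form. On the axis at the saddle point the forecaster named 1.44 Å, which is 0.01 Å too short. I look at the atoms around it. The angle sum at N4 moves from 360° through about 340° at the top of the barrier to 359°. In the starting form C5-O2 is 1.21 Å, at the top of the barrier 1.20 Å, in the final form 1.21 Å. C5-C6 goes from 1.51 Å through 1.50 Å at the top of the barrier to 1.51 Å. I watch the thiadiazole. A turn about C1-N4 comes with the motion. At the top of the barrier the departure from flat about C1-N4 comes to about 35°; it is about 0° in the starting form and about 80° in the final form. The potential approximates ωB97M-V in def2-TZVPD.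

Now the energies. Gas-phase electronic energy is meant, counted from the first minimum. The path climbs to a saddle point 17.9 kcal/mol above the start. The path was traced from a single starting conformer. The end lies 5.7 kcal/mol above the start. That leaves 12.2 kcal/mol for the reverse step. I hold the forecast against these figures. The guess for the barrier, 15.5 kcal/mol, ended up 2.4 kcal/mol too low. For end minus start the guess was 5.0 kcal/mol, 0.7 kcal/mol too low. I note a last limit. Just one of the two ways over the top was computed.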